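Which bonds have to be made and broken, by their atom labels, in `O=[S:6]1(=O)[CH2:5][CH:2]=[C:4](Oc2ccccc2)[CH2:3]1>>O=[S:6]=O.c1ccc(O[C:4]([CH:2]=[CH2:5])=[CH2:3])cc1`? The step drawn here, read from left to right, is a cheletropic loss of sulfur dioxide from a 3-sulfolene to a diene. Two bonds break, C5-S6 and C3-S6, and no bond forms between atoms that were apart on the left. What stands on the left? You have one molecule, a five-membered ring of one sulfur and four carbons, with a phenoxy group on one of the carbons. Now read the atoms. S6 carries two oxygens, each drawn with a double bond, and its ring neighbours are C5 and C3. Each of those two carbons is a methylene carbon with two hydrogens. C5 is joined to C2, which carries one hydrogen. C3 is joined to C4, and C4 is the carbon that holds the phenoxy group, through its oxygen. The double bond of the ring lies between C2 and C4. And on the right? You have two molecules: sulfur dioxide, which is S6 with its two oxygens, and the diene, an open chain running C5, C2, C4, C3. What becomes of the carbon skeleton? C5-C2 rises to a double bond, and C4-C3 rises to a double bond. C2-C4 drops to a single bond. Both levels are run on one set of geometries, from B3LYP-D3(BJ)/def2-SVP; by reaction energy is meant the difference between the separate, relaxed molecules of the two sides; electronic energies in the gas phase are used throughout. The reaction energy of this step is 15.8 kcal/mol at M06-2X/def2-TZVP, 16.4 kcal/mol at ωB97M-V/def2-TZVP; the shift is +0.6 kcal/mol. Within the class, over 493 counted steps, the shift has a median of +0.8 kcal/mol, eight of ten from +0.4 kcal/mol to +1.5 kcal/mol; this step, one of those counted, lies inside that span. Given a further step of the class, the reaction energy at ωB97M-V/def2-TZVP is estimated as the one at M06-2X/def2-TZVP plus 0.8 kcal/mol, allowing 0.7 kcal/mol, as far as that span reaches from the median; that margin is on the change of level alone. Applied to this step, the rule turns 15.8 kcal/mol into 16.6 kcal/mol (plus 0.8 kcal/mol); at ωB97M-V/def2-TZVP the calculation gives 16.4 kcal/mol, 0.2 kcal/mol away, inside the margin.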